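How high is the barrier for this step, and how long is the forming bond at the saddle point?

Let us take this slowly, and start with what the forecaster could see: the structures, the bonds that change, the level and the medium. It saw no number of the calculation, so it had no energy and no length to lean on. Here is the step as drawn: `c1c2c(nc([C:9]3=[N:3][CH:1]C(C)(C)S3)s2)ccc1O.N#C[CH:6]=[CH2:5]>>C([CH:6][CH2:5][C@@H:1]1C(S[C:9](=[N:3]1)c1sc2cc(O)ccc2n1)(C)C)#N`. The drawing shows an addition of a carbon radical to an alkene with an acceptor group. In the substrate C1 is bonded to N3 and to the carbon that bears two methyl groups. C9 carries the ring sulfur and the bicyclic group. In the acrylonitrile C5 is the unsubstituted end of the double bond, and C6 bears the cyano group. In the product C1-C5 is a new bond, and the odd electron stands on C6.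

Now follow the forecast for a moment. The forecaster reasoned that the odd electron on C1 would spread across N3 and C9 and on into the ring system. It reasoned that all of this delocalisation would be lost on bond formation. Attack at C5 should be easy, and the forecaster expected some polar help from the cyano-substituted alkene. The forecaster argued that the quaternary carbon beside C1 would hinder the approach. The planar radical centre should also have to pyramidalise and give up its conjugation. It expected a further cost from the loss of weak dispersion contacts between the partners. These points should give a barrier clearly above that of a benzyl-type radical. A stabilised radical should also give a somewhat later transition state than a reactive alkyl radical. The forecaster expected a long C1-C5 bond there, near the usual range for radical additions to alkenes.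

With that forecast in mind, we can open the calculation. For what follows, values are gas-phase electronic energy, measured from the two partners' complex. The coordinates and energies stem from OrbMol v2 (a neural network potential).

Take the energy of the climb next. The two partners face a 21.1 kcal/mol barrier. The blind guess of 14.0 kcal/mol for the barrier lay 7.1 kcal/mol too low. For the step as a whole, the calculation yields a reaction energy of -3.3 kcal/mol, between the two end minima. The start is one located arrangement of the partners, in one conformer, which need not be the lowest.

Now look at the geometry one bond at a time, and keep the new bond for the close. The two alkene carbons show C5-C6 of length 1.33 Å at the path's reactant end, C5-C6 at 1.37 Å in the transition structure and C5-C6 at 1.49 Å at the product end of the path. The ring bond at the radical carbon has an N3-C1 separation of 1.29 Å at the path's reactant end, N3-C1 at 1.37 Å in the transition state and N3-C1 at 1.46 Å at the path's product end. Its neighbour in the ring has C9-N3 at 1.36 Å at the reactant end of the path, C9-N3 at 1.30 Å at the saddle and C9-N3 at 1.27 Å at the product end. The new bond itself gives C1-C5 measuring 1.54 Å at the product end of the path and C1-C5 at 2.12 Å at the saddle. The guess of 2.21 Å for C1-C5 lay 0.09 Å too long. The potential imitates ωB97M-V in def2-TZVPD.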